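`C[N:6](C[CH:7]=[O:9])[CH:4]=O`

Two bonds have to be made, N6-C7 and C4-O9, and one has to be broken, N6-C4, in the reaction `C[N:6](C[CH:7]=[O:9])[CH:4]=O>>C[N:6]1C[CH:7]1[O:9][CH:4]=O`. What is called its class here: steps of two public data sets, computed anew, whose bonds form, break and change in order between the same elements and in the same pattern as this one's. The reactant has no ring and holds two carbonyl groups, linked through N6. N6 carries three groups: a methyl group, a formyl group through C4, and a methylene group that joins it to C7. C4 bears one hydrogen and a doubly bonded oxygen, which has no label and stays on C4 through the step. C7 is the carbon of an aldehyde group at the end of the chain: it bears one hydrogen and is doubly bonded to O9. Of the two carbonyl groups, the aldehyde group is the one whose carbon-oxygen bond changes: C7-O9 drops to a single bond. The formyl group keeps its own carbon-oxygen double bond and its hydrogen. N6 and C7 stand two bonds apart in the reactant, joined through the methylene carbon, so the new N6-C7 bond closes a ring. C4 and O9 stand four bonds apart along the chain. The formyl carbon C4 changes partner: N6-C4 breaks and C4-O9 forms. At the saddle point the reacting atoms N6, C4, O9 and C7 form a ring of four atoms. The product is an aziridine, with a three-membered ring of N6, the methylene carbon and C7, and it carries a formate ester group on C7 through O9. N6 now bears the methyl group and its two ring bonds, and C7 bears O9 and a hydrogen beside its two ring bonds. Electronic energies in the gas phase, barriers from the minimum at the reactant end of the path; both levels on geometries from B3LYP-D3(BJ)/def2-SVP. +1.0 kcal/mol: by so much this step's barrier moves from M06-2X/def2-TZVP, 59.9 kcal/mol, to ωB97M-V/def2-TZVP, 60.9 kcal/mol. That move has a median of -0.6 kcal/mol in its class (96 steps computed alike) and runs from -2.4 kcal/mol to +0.5 kcal/mol in eight of ten: this step lies over the upper end of that span. A next step of this class computed alike: its barrier at M06-2X/def2-TZVP plus the class's median, give or take 1.8 kcal/mol, is what to expect at ωB97M-V/def2-TZVP: it held in eight of ten or more of these steps. For this step too the sum came within the allowance: 59.3 kcal/mol, 1.6 kcal/mol from its barrier at ωB97M-V/def2-TZVP; the allowance is the longer of the span's two sides, so a step beyond the span's nearer end can still lie within the allowance; taken as it is, the barrier at M06-2X/def2-TZVP misses that at ωB97M-V/def2-TZVP by 1.0 kcal/mol; this step is itself among the 96 steps counted.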